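How high is the barrier to opening this four-membered ring, and is it one number or several?

Read the groups off the drawn reaction, `CO[C:4]1=[CH:8][C@@H:2](Cc2ccccc2)[C:7]1=O>>CO[C:4](/[CH:8]=[CH:2]/Cc1ccccc1)=[C:7]=O`. A methoxy group sits on C4. C8, the neighbour of C4 across the ring double bond, carries a hydrogen. C2 is the next ring atom; it carries a hydrogen and a benzyl group, and it is the one stereocentre of the reactant. C7 closes the ring: it is a carbonyl carbon, joined to both C2 and C4. So the ring holds four carbons, with one carbon-carbon double bond and one ketone carbonyl.

Now set the two sides of the arrow next to each other. On the right the ring is gone. C7 keeps its oxygen and now stands in a ketene unit, doubly bonded to that oxygen and to C4. C4 keeps the methoxy group. From C4 an open chain runs through C8 and C2 to the methylene of the benzyl group.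

Four bonds are involved. C7-C2 breaks. C7-C4 rises to a double bond, C8-C2 rises to a double bond, and C4-C8 drops to a single bond. No atom enters or leaves, so reactant and product are isomers. The product is drawn with C4 and the benzyl group trans across C8-C2, and C2 has become an alkene carbon with one hydrogen. The passage from the closed ring to this open chain is the step whose barrier you asked about.

Energies are electronic, at B3LYP-D3(BJ)/def2-SVP; the barrier is counted from the minimum at the reactant end of the path; each number in a solvent rests on single points at the gas-phase geometries and is set against the gas phase; 0.5 kcal/mol or less counts as about the same. For this ring opening the calculation finds a barrier of 30.0 kcal/mol in the gas phase. In the conductor-like model acetonitrile raises the barrier by 0.8 kcal/mol and toluene raises it by 0.4 kcal/mol: the second counts as about the same as in the gas phase. In SMD acetonitrile raises the barrier by 1.0 kcal/mol and toluene raises it by 0.6 kcal/mol. The conductor-like model and SMD lie within 0.5 kcal/mol of each other in the barrier, for each solvent. The charges are IAO charges. The labelled atoms are the four ring carbons as drawn, C2 with the benzyl group, C4 with the methoxy group, C7 of the carbonyl and C8 with its hydrogen: C7-C2 breaks, C7-C4 and C8-C2 rise to double bonds, and C4-C8 drops to a single bond. Signs aside, the labelled atoms bear about as much charge at the transition state as at the reactant end of the path. Of every 100 steps computed alike whose labelled atoms bear about as much charge, signs aside, at the transition state, acetonitrile in the conductor-like model lowers the barrier in 51, leaves it about the same in 33 and raises it in 16: this step is one of the 16 with the higher barrier; in SMD acetonitrile raises this step's barrier.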